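`C[C:4](C)=[N+:6](Cc1ccccc1)[BH3-:1]>>C[CH:4](C)[N:6](Cc1ccccc1)[BH2:1]`

`COc1ccc([N+:6]([BH3-:1])=[C:4](C)C)cc1>>COc1ccc([N:6]([BH2:1])[CH:4](C)C)cc1`

One class holds both reactions shown: taken from left to right as drawn, either one is a hydride shift from boron to carbon in the Lewis adduct of a borane and an imine.

The single change between the two structures is the group on N6: the benzyl member carries a benzyl group there, the 4-methoxyphenyl member a 4-methoxyphenyl group. On the left-hand side of each reaction stands the adduct, in which B1 bears three hydrogens, H1 among them, and a formal negative charge, while N6 bears a formal positive charge and is joined to C4 by a double bond. C4 carries two methyl groups and no hydrogen. On the right-hand side stands a molecule with no formal charges: B1 bears two hydrogens, and C4 holds the former H1. The same changes separate the two sides in both members. The bond H1-C4 forms, the bond B1-H1 breaks, and C4-N6 drops to a single bond. The varied group stands directly on N6, an atom whose bonds change, on the left-hand side and on the right-hand side alike. In the benzyl member a methylene carbon links N6 to the phenyl ring; in the 4-methoxyphenyl member a ring carbon is bonded to N6 itself, and the methoxy group stands on the ring carbon opposite it.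

Either member's reaction energy is a difference between the reactant and the product, each at its lowest located minimum: right-hand side less left-hand side; the structures of reactants and products were optimised once, at B3LYP-D3(BJ)/def2-SVP, and both levels use them; which member has the lower, that is the more negative, reaction energy is said only for differences above 1.0 kcal/mol; gas phase and electronic energy are common to the four reaction energies.

The reaction energies at B3LYP-D3(BJ)/def2-SVP are -23.1 kcal/mol (the benzyl member) and -23.9 kcal/mol (the 4-methoxyphenyl member): too close to call, the difference being 0.8 kcal/mol.

At ωB97M-V/def2-TZVP the benzyl member shows a reaction energy of -23.2 kcal/mol, the 4-methoxyphenyl member one of -24.3 kcal/mol: the 4-methoxyphenyl member is lower in reaction energy by 1.1 kcal/mol.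

Subtracting the benzyl member's reaction energy from the 4-methoxyphenyl member's gives the energy of a formal exchange: the 4-methoxyphenyl member's reaction forwards, the benzyl member's backwards.

From B3LYP-D3(BJ)/def2-SVP to ωB97M-V/def2-TZVP, -0.1 kcal/mol is the shift of the benzyl member's reaction energy and -0.4 kcal/mol that of the 4-methoxyphenyl member's; the difference reads -0.8 kcal/mol at B3LYP-D3(BJ)/def2-SVP and -1.1 kcal/mol at ωB97M-V/def2-TZVP and so changes by 0.3 kcal/mol.

For 115 counted pairs from 80 reactions of the class, this change of level shifts a reaction energy by 0.3 kcal/mol and the difference within a pair by 0.3 kcal/mol, median sizes; in eight pairs out of ten the difference changes by at most 0.6 kcal/mol; 79 pairs can be ranked at B3LYP-D3(BJ)/def2-SVP, and at ωB97M-V/def2-TZVP the ranking is unchanged in 74, reversed in none and lost, as too close, in 5; the pairs counted for the class include this pair.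

On a further pair from this class, no correction is applied: the difference at B3LYP-D3(BJ)/def2-SVP is taken over at ωB97M-V/def2-TZVP, and eight times out of ten that misses by 0.6 kcal/mol or less; the ranking is kept in 74 of 79 ranked pairs; for a single reaction energy the median shift, 0.3 kcal/mol, is not above the 0.3 kcal/mol by which a difference changes; the 0.6 kcal/mol reflects how the differences scatter, not how accurate either level is.

Carried over unchanged, this pair's difference would be off by 0.3 kcal/mol, within the 0.6 kcal/mol allowed; and a ranking is possible at ωB97M-V/def2-TZVP (the 4-methoxyphenyl member lower) but not at B3LYP-D3(BJ)/def2-SVP.

How often such an estimate holds was counted on some computed cases of the class; for further cases it may hold less often.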